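The bonds to be made and broken are read off the labels of `O=[CH:8][O:4][CH:3]=O>>O=[C:3]=[O:4].O=[CH2:8]`: C8-H3 has to form, while C3-H3 and C8-O4 have to break, and C3-O4 rises to a double bond. In this step a carbon-hydrogen bond forms, a carbon-hydrogen bond breaks, a carbon-oxygen bond breaks and a carbon-oxygen single bond becomes a double bond; the steps of its class, steps that start from one molecule, taken from two public data sets and computed anew, all share this pattern of bonds between the same elements. In the steps of one class the same bonds change and the same ones share an atom; the members have at most 9 non-hydrogen atoms. The reactant `O=[CH:8][O:4][CH:3]=O` is formic anhydride, an open chain in which two formyl groups share the oxygen O4. C3 bears H3, a doubly bonded oxygen and O4. C8 bears a doubly bonded oxygen, O4 and an unnamed hydrogen. The molecule holds two carbon atoms, three oxygen atoms and two hydrogen atoms, and every atom is formally neutral. The two carbon atoms that exchange H3 are also the two carbon atoms on O4, and at the saddle point the reacting atoms C8, H3, C3 and O4 form a ring of four atoms. The bond C8-O4 is the link between the two halves of the molecule; with its loss the step yields two separate molecules. New in the products are a second carbon-oxygen double bond at C3, which now bears no hydrogen, in the carbon dioxide `O=[C:3]=[O:4]`, and a second hydrogen at C8, namely H3, in the formaldehyde `O=[CH2:8]`. The two barriers are taken from the minimum at the reactant end of the path; one level serves throughout, B3LYP-D3(BJ)/def2-SVP, for geometries and harmonic frequencies too; free energies are for an ideal gas at 1 atm, 298.15 K; in this class one molecule passes through the saddle point. The Gibbs free energy of activation is the electronic barrier plus the changes in zero-point energy and thermal enthalpy, plus the entropy term, which is minus the temperature times the change in entropy. In electronic energy the barrier is 53.4 kcal/mol, in free energy 50.7 kcal/mol: this step's correction comes to -2.7 kcal/mol. 63 steps of the class are counted: their median correction is -4.1 kcal/mol, and four of five run from -5.7 kcal/mol to -2.8 kcal/mol; this step's correction lies over that range. Taking 4.1 kcal/mol off the electronic barrier of each of these steps gave the one in free energy to within 1.6 kcal/mol in at least four cases in five: the margin to keep. 53.4 kcal/mol less 4.1 kcal/mol leaves 49.3 kcal/mol; computed: 50.7 kcal/mol; the gap, 1.4 kcal/mol, lies inside the margin; the margin is the longer of that range's two sides from the median, so a step beyond the end nearer the median can still lie inside it.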